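`C[N:2]([N:5]=O)[CH2:8][CH3:6]`

Which bonds have to be made and broken among N2, N5, C6 and C8 in `C[N:2]([N:5]=O)[CH2:8][CH3:6]>>C[N:2]=[CH2:8].O=[N:5][CH3:6]`? The class of this step gathers steps that start from one molecule, drawn from a public data set and recomputed at one level, in each of which, as here, a carbon-nitrogen bond forms, a carbon-carbon bond breaks, a nitrogen-nitrogen bond breaks and a carbon-nitrogen single bond becomes a double bond. In the steps of one class the same bonds change and the same ones share an atom; the members have at most 9 non-hydrogen atoms.

What is the starting molecule? It is a nitrosamine, `C[N:2]([N:5]=O)[CH2:8][CH3:6]`, and it is neutral. N2 is an amine nitrogen with three neighbours: a methyl group, the methylene carbon C8 of an ethyl group, and the nitroso nitrogen N5. N5 has two neighbours, N2 and an oxygen, and the oxygen is joined to it by a double bond. C8 carries two hydrogens. C6, the far end of the ethyl group, is a methyl carbon with three hydrogens.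

Which links are lost? Two bonds break. C8-C6 breaks, the bond that holds the ethyl group together. N2-N5 breaks, the bond that holds the nitroso group on the amine nitrogen.

What do the reacting atoms form at the saddle point? N2, N5, C6 and C8 form a ring of four atoms there.

What is new in the products? One molecule gives two. In the imine `C[N:2]=[CH2:8]`, C8-N2 rises to a double bond, and C8 is a methylene end. In nitrosomethane `O=[N:5][CH3:6]`, the new bond C6-N5 stands, and N5 now bears the methyl carbon C6 in place of N2.

In this class one molecule passes through the saddle point; level, geometries and harmonic frequencies: B3LYP-D3(BJ)/def2-SVP; an ideal gas, 298.15 K, 1 atm; barriers count from the minimum at the reactant end of the path. A Gibbs free energy of activation adds to the electronic barrier the changes in zero-point energy, thermal enthalpy and, times minus the temperature, entropy. A correction of -4.5 kcal/mol leads from this step's barrier of 83.3 kcal/mol in electronic energy to 78.8 kcal/mol in free energy. By itself the entropy term is -0.8 kcal/mol: on one molecule's way to the saddle point, translation and nearly all rotation stay as they were. Four in five of 55 counted steps of the class show a correction from -4.3 kcal/mol to -1.0 kcal/mol, median -2.7 kcal/mol; this step's correction lies under that range. On a further step of the class take 2.7 kcal/mol off the electronic barrier and keep a margin of 1.7 kcal/mol: that held in at least four of five counted steps. Here: 83.3 kcal/mol less 2.7 kcal/mol leaves 80.6 kcal/mol, against 78.8 kcal/mol computed: 1.8 kcal/mol apart, outside the margin.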